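How much does it cost to open the four-membered ring on our board? Let us write the step out in full: `C[C:3]1(C)[O:8][CH:7]=[C:6]1c1cccc(F)c1>>C[C:3](C)=[C:6](c1cccc(F)c1)[CH:7]=[O:8]`. As drawn, from left to right, this step is a four-electron ring opening of a 2H-oxete.

Let us walk round the ring. It holds O8, C3, C6 and C7. C3 carries two methyl groups, C6 carries the fluorophenyl group, and C7 carries a single hydrogen. One bond has to break: O8-C3, the link between the ring oxygen and the carbon bearing the methyl groups. Comparing the two drawings, we see that C7-C6 drops to a single bond, O8-C7 rises to a double bond, and C6-C3 rises to a double bond. The fluorophenyl group stays on C6 throughout, and C7 becomes the carbon of an aldehyde group.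

That leaves us several questions to put. How long is O8-C3 at the saddle point? How far has that bond travelled toward breaking, and where do the other three ring bonds stand by then? Do their bond orders sit nearer the left drawing or the right one? Does charge gather on O8 as it parts from C3? Where between the two ends does the saddle point lie, and where does the step finish?

We can start with the distance. The optimised structures have O8-C3 measuring 1.50 Å at the reactant end of the path and O8-C3 measuring 2.09 Å at the transition state. We need our terms fixed now: charges are IAO charges and bond orders are Wiberg bond orders in the IAO basis, at B3LYP-D3(BJ)/def2-SVP. Take the breaking bond. O8-C3 stands at 59% of its change in bond order at the transition state, with a bond order of 0.40 for O8-C3. What of O8-C7, C6-C3 and C7-C6? The ring shows a bond order of 1.43 for O8-C7, a bond order of 1.14 for C6-C3 and a bond order of 1.41 for C7-C6.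

Now for the charges on the two atoms that part. We start from O8 with a charge of -0.37 e at the reactant end of the path beside C3 with a charge of 0.26 e. Next come O8 with a charge of -0.45 e at the transition state and C3 with a charge of 0.27 e.

Where does this place the saddle point? The transition state is central. And the path as a whole? The path has a single stage.

Now we come to the energies, and here the level is ωB97M-V/def2-TZVP//B3LYP-D3(BJ)/def2-SVP in the gas phase, energies are told in free energy (harmonic, 1 M) and a barrier is measured from the minimum at the reactant end of the path, save where something else is named. The price of opening the ring is a barrier of 26.1 kcal/mol in free energy (harmonic, 1 M) above the minimum at the reactant end of the path at ωB97M-V/def2-TZVP//B3LYP-D3(BJ)/def2-SVP in the gas phase. Where does the step finish? The calculation closes it with a reaction energy that comes to -18.1 kcal/mol in free energy (harmonic, 1 M) between the minima at the two ends of the path at ωB97M-V/def2-TZVP//B3LYP-D3(BJ)/def2-SVP in the gas phase.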